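How far off was a forecast made from the structures alone for this step, item by item?

Let us begin with what the forecaster could see, and what it could not. It had the structures in front of it, the bonds that change, the level, the medium and the question asked. It had no number of the calculation. Take the same view and read the step as drawn: `CC(=O)[CH:9]=[N+:4]=[N-:6].CCC(=O)/[CH:7]=[CH:1]/C>>CCC(=O)[C@@H:7]1[N:6]=[N:4][C@H:9](C(C)=O)[C@H:1]1C`. The step drawn here, read from left to right, is a 1,3-dipolar cycloaddition of a diazo compound to an alkene. Partner A is `CC(=O)[CH:9]=[N+:4]=[N-:6]`, which bears N4, N6 and C9, and partner B is `C/[CH:1]=[CH:7]/C(=O)CC`, which bears C1 and C7.

Read the drawing atom by atom. In partner A the chain runs C9, N4, N6, and C9 carries an acetyl group and one hydrogen. In partner B a carbon-carbon double bond joins C1 and C7. C1 bears a methyl group and C7 bears a propanoyl group. Two bonds form: C9-C1 and N6-C7. Closing them gives a ring of five atoms, C9, N4, N6, C7 and C1, and the drawn product has a double bond between N4 and N6.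

Now the forecaster's line of thought. The forecaster reasoned that the acetyl group on C9 would weaken that carbon as a nucleophile. It expected the electronic match with partner B to be only moderate. It also expected the methyl group on C1 to push the barrier up somewhat. The forecaster reasoned that the attack of C9 on C1 would lead and that the closure of N6 onto C7 would lag. It expected a stretched C9-C1 and a still more stretched N6-C7 at the saddle point. The forecaster judged that both bonds would stay well beyond their final lengths. The forecaster concluded that the saddle point would sit about midway along the path.

Now to the calculation, one item at a time. The path runs in one stage, and the saddle point on it has a single imaginary frequency of 438i cm-1.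

Start with the new carbon-carbon contact. The optimised structure shows C9-C1 at 2.10 Å at the transition state. The forecast of 2.22 Å for C9-C1 came out 0.12 Å too long, which counts as a hit. The other new contact joins nitrogen to carbon, and there the saddle point has N6-C7 at 2.33 Å. The forecast of 2.60 Å for N6-C7 came out 0.27 Å too long. For scale, the path ends with C9-C1 at 1.55 Å at the product end of the path and N6-C7 at 1.50 Å.

For the next measure, charges are IAO charges and bond orders are Wiberg bond orders in the IAO basis, at B3LYP-D3(BJ)/def2-SVP. The two forming bonds stand at a bond order of 0.43 for C9-C1 at the transition state and a bond order of 0.28 for N6-C7. The bonds that the partners brought with them show a bond order of 1.20 for C9-N4, a bond order of 1.43 for C1-C7 and a bond order of 2.31 for N4-N6. Measured against the whole path, C9-C1 has made 45% of its change in bond order, and N6-C7 has made 29% of its change in bond order. On average the two forming bonds stand at 37% of their change in bond order. A second view of these two bonds comes from the motion at the saddle point: C9-C1 makes up 68% of the stretching of the two forming bonds in the imaginary mode, while N6-C7 makes up 32% of the stretching of the two forming bonds in the imaginary mode. Now the position of the saddle point along the path. The blind forecast that the transition state would be central does not hold: the saddle point is early.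

With the geometry settled, the next question is how much charge crosses between the partners. Partner A has given up 0.10 e of charge at the transition state, and partner B has taken up 0.10 e of charge at the transition state. The frontier orbitals of the separate molecules come next. Partner A has the HOMO of partner A at -6.9 eV at B3LYP-D3(BJ)/def2-SVP and the LUMO of partner A at -2.2 eV at B3LYP-D3(BJ)/def2-SVP. Partner B has the HOMO of partner B at -6.7 eV at B3LYP-D3(BJ)/def2-SVP and the LUMO of partner B at -1.4 eV at B3LYP-D3(BJ)/def2-SVP. The gap from the HOMO of partner B to the LUMO of partner A at B3LYP-D3(BJ)/def2-SVP, 4.6 eV, is smaller than the gap from the HOMO of partner A to the LUMO of partner B at B3LYP-D3(BJ)/def2-SVP, 5.5 eV.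

Now the energies: unless the sentence names something else, read every energy as electronic energy at ωB97M-V/def2-TZVP on geometries from B3LYP-D3(BJ)/def2-SVP in the gas phase and every barrier as measured from the complex of the two partners. Distorting the two partners into their saddle-point shapes comes at a price. The electronic distortion energy of partner B at B3LYP-D3(BJ)/def2-SVP in the gas phase, 10.4 kcal/mol, is smaller than that of partner A, 22.3 kcal/mol. Set against that cost stands an electronic interaction energy of -24.5 kcal/mol between the two distorted partners at the transition state at B3LYP-D3(BJ)/def2-SVP in the gas phase. The step as a whole comes with a reaction energy of -22.1 kcal/mol at ωB97M-V/def2-TZVP//B3LYP-D3(BJ)/def2-SVP in the gas phase, in electronic energy, between the minima at the two ends of the path.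

Two continuum media give a look at the surroundings. Going from the gas phase to the SMD (solvation model based on density) continuum model of toluene at B3LYP-D3(BJ)/def2-SVP, in electronic energy, raises the barrier, counted from the separated molecules, by 2.0 kcal/mol. Going from the gas phase to the SMD (solvation model based on density) continuum model of acetonitrile at B3LYP-D3(BJ)/def2-SVP, in electronic energy, raises the barrier, counted from the separated molecules, by 2.6 kcal/mol.

Last comes the height of the barrier itself. Keeping the structures of the saddle point and of the minima on both sides as B3LYP-D3(BJ)/def2-SVP gave them, the barrier in electronic energy above the complex of the two partners in the gas phase is 18.1 kcal/mol at B3LYP-D3(BJ)/def2-SVP, 16.4 kcal/mol at PBE0-D3(BJ)/def2-SVP, 19.9 kcal/mol at ωB97X-D/6-311+G(d,p), 19.9 kcal/mol at ωB97X-D/def2-SVP and 19.7 kcal/mol at ωB97M-V/def2-TZVP. The blind forecast of 22.0 kcal/mol for the barrier in electronic energy above the complex of the two partners at ωB97M-V/def2-TZVP//B3LYP-D3(BJ)/def2-SVP in the gas phase came out 2.3 kcal/mol too high.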